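Two bonds change in this step, `COc1ccc(Cc2nc(-c3cc(Br)c(O)c(Br)c3)cn[c:3]2[Cl:7])cc1Br.C1CC[NH:1]C1>>COc1ccc(Cc2nc(-c3cc(Br)c(O)c(Br)c3)cn[c:3]2[NH+:1]2CCCC2)cc1Br.[Cl-:7]`: C3-N1 forms and C3-Cl7 breaks. In the substrate, C3 is a ring carbon with three neighbours: a ring nitrogen, the ring carbon that carries the methylene linker, and Cl7. In the pyrrolidine, N1 is the ring nitrogen and bears one hydrogen. In the product, N1 is bonded to C3, keeps its hydrogen and carries a positive charge, and Cl7 stands apart as chloride.

This is an attack of a neutral amine on a heteroaryl carbon that bears chlorine.

How high is the barrier of this step? Is that one number, or does it depend on the kind of energy and on where the count begins?

Take the plain case. In what comes, the zero is the separated molecules, the scale gas-phase electronic energy, where nothing else is named. The source of geometries and energies is the neural network potential OrbMol v2. For this step the calculation finds a barrier that comes to 12.2 kcal/mol in electronic energy above the separated molecules. Only one starting conformer was followed.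

What becomes of that number when the kind of energy changes? The next kind to look at is free energy, with low modes treated after Grimme. That treatment counts each vibration as something between an oscillator and a free rotor, the softer the vibration the closer to the rotor. Free energy (298 K, 1 atm, low modes after Grimme) in place of electronic energy raises the barrier, counted from the separated molecules, by 16.0 kcal/mol. Most of that rise is the price of joining two freely moving molecules into one. The step now faces a barrier that comes to 28.2 kcal/mol in free energy above the separated molecules.

Where does the count begin? The two partners can be taken as separated molecules, or as the pair that they form when they are held together in one minimum. Counted from the complex of the two partners the barrier in electronic energy is 11.2 kcal/mol higher than counted from the separated molecules. In electronic energy the step then faces a barrier that comes to 23.4 kcal/mol in electronic energy above the complex of the two partners. In free energy it faces a barrier that comes to 24.7 kcal/mol in free energy above the complex of the two partners.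

And where does the step lead? It has a -11.8 kcal/mol reaction energy in electronic energy between the minima at the two ends of the path, where the products lie together as an ion pair (a count from the complex of the reactants, not from the separated molecules). The potential was fitted to reproduce ωB97M-V/def2-TZVPD. To match DFT on steps of this kind, the energy of the saddle point was lowered by three tenths of a kcal/mol.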